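Read off the drawing `O=C(C(F)(F)F)[C:4](COC/[CH:6]=[CH:2]/[CH:8]=[CH2:5])=[CH2:7]>>O=C(C(F)(F)F)[C@@:4]12COC[C@H:6]1[CH:2]=[CH:8][CH2:5][CH2:7]2`, C4 carries the trifluoroacetyl group, whose carbonyl carbon is bonded directly to C4, and a methylene group of the tether; its remaining neighbour is C7, a terminal methylene joined to C4 by a double bond. C6, at the far end of the tether, bears a hydrogen and the other tether methylene, and it opens a conjugated chain of four carbons: C6 is doubly bonded to C2, C2 singly to C8, and C8 doubly to the terminal methylene C5. The link between C4 and C6 runs through methylene, ether oxygen and methylene, so three atoms separate these two carbons. Every neighbour of the six labelled carbons is carbon or hydrogen; the ether oxygen and the carbonyl oxygen each stand one atom away. The molecule thus holds a diene and an alkene in one chain, and the step is an intramolecular Diels-Alder cycloaddition. Two new carbon-carbon bonds appear: C5-C7 forms and joins the two methylene ends, and C6-C4 forms and joins the two tethered carbons. C4 becomes a quaternary carbon that bears the trifluoroacetyl group, and C6 retains its hydrogen; both are stereocentres and ring-fusion atoms. The drawn product holds a six-membered carbocycle fused to a five-membered ring that contains the ether oxygen. The trifluoroacetyl group and the ether link stand unchanged on both sides of the arrow. The transition state is trans in shape, with the trifluoroacetyl carbonyl group s-cis to the C4-C7 double bond. How high is the barrier to this closure?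

Each number in a solvent rests on single points at the gas-phase geometries, in electronic energy at B3LYP-D3(BJ)/def2-SVP, and is set against the gas phase; the barrier is counted from the minimum at the reactant end of the path; up to 0.5 kcal/mol counts as about the same. The calculation finds a barrier of 12.5 kcal/mol in the gas phase. For acetonitrile, the conductor-like model lowers the barrier by 0.8 kcal/mol; SMD lowers it by 1.2 kcal/mol. For toluene, the conductor-like model lowers the barrier by 0.4 kcal/mol; SMD lowers it by 0.8 kcal/mol: the first counts as about the same as in the gas phase. Acetonitrile and toluene leave the barrier about where the other does, 0.4 kcal/mol apart, both in the conductor-like model. The charges are IAO charges. The labelled atoms are the four diene carbons C6, C2, C8 and C5 and the two alkene carbons C4 and C7: C5-C7 and C6-C4 form, C8-C2 rises to a double bond, and C5-C8, C2-C6 and C7-C4 each drop to a single bond. The labelled atoms bear about as much charge, whatever its sign, at the transition state as at the reactant end of the path. Of every 100 steps computed alike whose labelled atoms bear about as much charge, signs aside, at the transition state, acetonitrile in the conductor-like model lowers the barrier in 46, leaves it about the same in 36 and raises it in 18: this step is one of the 46 with the lower barrier; in SMD acetonitrile lowers this step's barrier.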